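Which bonds have to be made and broken, and between which labelled atoms? You read that off the reaction: `C[C:7](/[CH:9]=[C:1](/c1ccncc1)[CH:5]=[CH2:4])=[C:3]=O>>C[C:7]1=[CH:9][C:1](c2ccncc2)=[CH:5][CH2:4][C:3]1=O`. The step drawn here, read from left to right, is a six-electron ring closure of a dienylketene to a cyclohexa-2,4-dienone. What do you have on the left? An open chain: the ketene carbon C3, carrying its oxygen, is double-bonded to C7, and C7 carries a methyl group and is joined to C9. C9 is double-bonded to C1, C1 is joined to C5, and C5 is double-bonded to the terminal methylene carbon C4. What sits on C1? A pyridine ring, attached through the carbon opposite its nitrogen. And on the right? A six-membered carbon ring of C3, C4, C5, C1, C9 and C7, with C3 as its ketone carbon. One new bond is needed: C3-C4 forms, joining the two ends of the chain. No bond has to break outright. Which bonds change their order? C3-C7, C9-C1 and C5-C4 each drop to a single bond, and C7-C9 and C1-C5 each rise to a double bond. The barriers told here are electronic energies, all at B3LYP-D3(BJ)/def2-SVP; each barrier stands above the minimum at the reactant end of the path; the structures are the gas-phase ones throughout, and a solvent model is laid on them in single-point calculations. This step has a barrier of 6.3 kcal/mol in the gas phase and one of 6.0 kcal/mol in a conductor-like polarizable continuum model of toluene, a shift of -0.3 kcal/mol with the change of medium. With 67 steps of this class counted, the same change of medium shifts the barrier by -0.2 kcal/mol in the median, and by -0.3 kcal/mol to -0.1 kcal/mol in eight of ten; this step, itself counted, lies at the lower edge of that span. Where a further step of this class comes in, the barrier in the conductor-like model of toluene is estimated as the one in the gas phase less 0.2 kcal/mol; the margin that goes with the estimate is 0.1 kcal/mol, the farthest that the span runs from its median; what the margin covers is the shift's spread among the counted steps, not a model's error. With this step's own numbers the rule reads 6.3 kcal/mol less 0.2 kcal/mol, or 6.1 kcal/mol; in the conductor-like model of toluene the calculation finds 6.0 kcal/mol; the gap, 0.1 kcal/mol, lies inside the margin; had nothing been taken off, 0.3 kcal/mol would lie between the two.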